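`O=[S:6]1(=O)[CH2:1][C:2](c2ccccc2Cl)=[C:9](C(F)(F)F)[CH2:8]1>>O=[S:6]=O.FC(F)(F)[C:9]([C:2](c1ccccc1Cl)=[CH2:1])=[CH2:8]`

`O=[S:6]1(=O)[CH2:1][C:2](OC(F)(F)F)=[C:9](C(F)(F)F)[CH2:8]1>>O=[S:6]=O.FC(F)(F)O[C:2](=[CH2:1])[C:9](C(F)(F)F)=[CH2:8]`

Read from left to right, both reactions drawn here are of one class: each is a cheletropic loss of sulfur dioxide from a 3-sulfolene to a diene.

One group is changed between the two structures: C2 bears a 2-chlorophenyl ring in the 2-chlorophenyl member and a trifluoromethoxy group, attached through its oxygen, in the trifluoromethoxy member. The rest of the two drawings is identical. Each reactant is a five-membered ring of one sulfur atom and four carbon atoms; the sulfur carries two oxygen atoms, and the ring holds one carbon-carbon double bond. The ring runs S6, C1, C2, C9, C8 and back to S6: C1 and C8 are methylene carbons bonded to S6, and C2 and C9 are the two ends of the double bond. C9 bears a trifluoromethyl group in both members.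

In both members, C1-S6 and C8-S6 break, and the sulfur leaves with its two oxygen atoms. In the carbon chain that remains, C1-C2 rises to a double bond, C9-C8 rises to a double bond, and C2-C9 drops to a single bond. The changed group stands on C2, which neither gains nor loses a bonded neighbour. C2 sits next to C1, an atom that loses its bond to sulfur. The products of each reaction are sulfur dioxide and an open-chain diene with methylene ends at C1 and C8, the trifluoromethyl group on C9, and on C2 the group that names the member.

No structure is optimised anew in the solvent model: the geometries are the gas-phase ones; which barrier is the lower is said only for gaps over 1.0 kcal/mol; for either member a barrier is the height above the reactant at its lowest located minimum; all barriers here are electronic energies from one level, B3LYP-D3(BJ)/def2-SVP.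

In the gas phase, the 2-chlorophenyl member has a barrier of 20.5 kcal/mol and the trifluoromethoxy member one of 19.6 kcal/mol, a gap of 0.9 kcal/mol: too close to call.

In a conductor-like polarizable continuum model of toluene one finds a barrier of 21.4 kcal/mol for the 2-chlorophenyl member and of 20.2 kcal/mol for the trifluoromethoxy member; the trifluoromethoxy member's is the lower by 1.2 kcal/mol.

Between the gas phase and the conductor-like model of toluene the two barriers move by +0.9 kcal/mol (the 2-chlorophenyl member) and +0.6 kcal/mol (the trifluoromethoxy member): the gap (the trifluoromethoxy member's barrier less the 2-chlorophenyl member's) goes from -0.9 kcal/mol to -1.2 kcal/mol and so moves by 0.3 kcal/mol.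

Among 397 counted pairs that 293 reactions of the class form, barriers move by 0.6 kcal/mol in the median, gaps by 0.4 kcal/mol, each taken without its sign; in eight of ten pairs the gap moves by 0.8 kcal/mol at most; 225 of the pairs have a gap that is called in the gas phase: in the conductor-like model of toluene the order is kept in 197 of these, turned round in none and too close to call in 28; the count takes in this pair too.

Should a further pair of this class come up, carry the gap over from the gas phase to the conductor-like model of toluene unchanged and allow 0.8 kcal/mol, which covers eight cases of ten; against a gap's 0.4 kcal/mol, a barrier's own median move is 0.6 kcal/mol: more, but not twice as much; what is counted is what the change of medium does to a pair's gap, not the error of the continuum model.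

With 0.3 kcal/mol, the move of this pair's gap lies within the allowance of 0.8 kcal/mol; too close to call in the gas phase, the pair's order is called in the conductor-like model of toluene: the trifluoromethoxy member has the lower barrier.

How often such an estimate holds was counted on some computed cases of the class; for further cases it may hold less often.

The gas-phase barriers are better taken from ωB97M-V/def2-TZVP, which on the same geometries gives 34.5 kcal/mol for the 2-chlorophenyl member and 33.2 kcal/mol for the trifluoromethoxy member.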